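Start with what is drawn: `C=C[N:3]=[N+:2]=[N-:4].C1COC([C:8]#[CH:6])O1>>C=C[n:3]1[n:2][n:4][c:8](C2OCCO2)[cH:6]1`. N3 carries a vinyl group, N2 stands in the middle of the azide chain and N4 ends it. C6 carries a hydrogen at the end of the triple bond, and C8 carries a cyclic acetal. The acetal ring has five members, two of them oxygen. The step drawn here, read from left to right, is a 1,3-dipolar cycloaddition of an azide to an alkyne.

Which bonds have to change? N3-C6 forms and N4-C8 forms, both of them new bonds. The new ring has five members, three of them nitrogen.

How high must the partners climb, and how far down does the product lie? The forecaster reasoned that the vinyl group should lower the reactivity of the azide somewhat. It judged that the acetal carbon should give no conjugation and no strong activation. It concluded that the pair should behave as nearly unactivated, with a barrier to match. The forecaster reasoned that two pi bonds would be traded for two sigma bonds. It expected a strongly downhill reaction because a linear azide would give way to a ring.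

Before any number, what exactly is being counted? Unless the sentence names something else, read every energy as electronic energy at ωB97M-V/def2-TZVP on geometries from B3LYP-D3(BJ)/def2-SVP in the gas phase and every barrier as measured from the complex of the two partners.

So how high is the saddle point? The calculation gives a barrier of 24.2 kcal/mol at ωB97M-V/def2-TZVP//B3LYP-D3(BJ)/def2-SVP in the gas phase, in electronic energy, above the complex of the two partners. The blind forecast of 23.0 kcal/mol for the barrier in electronic energy above the complex of the two partners at ωB97M-V/def2-TZVP//B3LYP-D3(BJ)/def2-SVP in the gas phase turned out 1.2 kcal/mol too low, which counts as a hit.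

Is that the only quantity a sceptic should ask for? With zero-point energy included, the calculation reports a barrier of 24.0 kcal/mol at ωB97M-V/def2-TZVP//B3LYP-D3(BJ)/def2-SVP in the gas phase, in electronic energy with zero-point energy, above the complex of the two partners. Enthalpy is the next question, and it brings a barrier of 23.3 kcal/mol at ωB97M-V/def2-TZVP//B3LYP-D3(BJ)/def2-SVP in the gas phase, in enthalpy, above the complex of the two partners. For free energy, the harmonic treatment yields a barrier of 24.7 kcal/mol at ωB97M-V/def2-TZVP//B3LYP-D3(BJ)/def2-SVP in the gas phase, in free energy (harmonic, 1 atm), above the complex of the two partners. Does the handling of the low modes alter that? Their treatment comes to a barrier of 24.7 kcal/mol at ωB97M-V/def2-TZVP//B3LYP-D3(BJ)/def2-SVP in the gas phase, in free energy (low modes after Grimme, 1 atm), above the complex of the two partners.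

One convention remains to be checked. The standard state of a free energy for a dissolved species is the fixed concentration at which each species is counted as present. On that footing the harmonic treatment comes to a barrier of 24.7 kcal/mol at ωB97M-V/def2-TZVP//B3LYP-D3(BJ)/def2-SVP in the gas phase, in free energy (harmonic, 1 M), above the complex of the two partners. The low-mode treatment on the same footing stands at a barrier of 24.7 kcal/mol at ωB97M-V/def2-TZVP//B3LYP-D3(BJ)/def2-SVP in the gas phase, in free energy (low modes after Grimme, 1 M), above the complex of the two partners.

What happens when the structures stay and the method changes? Keeping the structures of the saddle point and of the minima on both sides as B3LYP-D3(BJ)/def2-SVP gave them, the barrier in electronic energy above the complex of the two partners in the gas phase is 19.5 kcal/mol at B3LYP-D3(BJ)/def2-SVP, 25.5 kcal/mol at M06-2X/6-311+G(d,p), 24.0 kcal/mol at M06-2X/6-31G(d), 24.2 kcal/mol at ωB97X-D/6-311+G(d,p) and 24.2 kcal/mol at ωB97M-V/def2-TZVP. How far is each from the method that supplied the geometries? Set against B3LYP-D3(BJ)/def2-SVP, M06-2X/6-311+G(d,p)//B3LYP-D3(BJ)/def2-SVP raises the barrier, counted from the complex of the two partners, by 6.0 kcal/mol; both barriers are in electronic energy in the gas phase. Next, set against B3LYP-D3(BJ)/def2-SVP, M06-2X/6-31G(d)//B3LYP-D3(BJ)/def2-SVP raises the barrier, counted from the complex of the two partners, by 4.5 kcal/mol; both barriers are in electronic energy in the gas phase. The remaining comparison runs the same way: set against B3LYP-D3(BJ)/def2-SVP, ωB97X-D/6-311+G(d,p)//B3LYP-D3(BJ)/def2-SVP raises the barrier, counted from the complex of the two partners, by 4.7 kcal/mol; both barriers are in electronic energy in the gas phase.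

Does a continuum around the molecules change the height? The barrier, counted from the complex of the two partners, moves by 0.1 kcal/mol on the way from the gas phase into a conductor-like polarizable continuum model of acetonitrile, at B3LYP-D3(BJ)/def2-SVP, in electronic energy: the two values count as about the same. Likewise, the barrier, counted from the complex of the two partners, moves by 0.2 kcal/mol on the way from the gas phase into the SMD (solvation model based on density) continuum model of acetonitrile, at B3LYP-D3(BJ)/def2-SVP, in electronic energy: the two values count as about the same. For a second solvent, the barrier, counted from the complex of the two partners, moves by 0.0 kcal/mol on the way from the gas phase into a conductor-like polarizable continuum model of toluene, at B3LYP-D3(BJ)/def2-SVP, in electronic energy: the two values count as about the same, and the barrier, counted from the complex of the two partners, moves by 0.3 kcal/mol on the way from the gas phase into the SMD (solvation model based on density) continuum model of toluene, at B3LYP-D3(BJ)/def2-SVP, in electronic energy: the two values count as about the same.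

And where does the step lead? The geometry's method reaches a reaction energy of -68.2 kcal/mol at B3LYP-D3(BJ)/def2-SVP in the gas phase, in electronic energy, between the minima at the two ends of the path. The step ends at a reaction energy of -69.8 kcal/mol at ωB97M-V/def2-TZVP//B3LYP-D3(BJ)/def2-SVP in the gas phase, in electronic energy, between the minima at the two ends of the path. The blind forecast of -62.0 kcal/mol for the reaction energy in electronic energy between the minima at the two ends of the path at ωB97M-V/def2-TZVP//B3LYP-D3(BJ)/def2-SVP in the gas phase turned out 7.8 kcal/mol too high.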